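We write the bonds to be made on the board, with the drawn reaction beside them: `C[C:5]1=[N+:7]([O-:6])CCC1.CO[C:8](C)=[CH2:9]>>CO[C@:8]1(C)[C@:5]2(C)CCC[N:7]2[O:6][CH2:9]1`. C5-C8 forms and O6-C9 forms. C5-N7 drops to a single bond, and C8-C9 drops to a single bond. In the drawing N7 carries the formal positive charge and O6 the formal negative one, and the product shows neither. The new ring runs through C5, C8, C9, O6 and N7, five atoms, and it shares C5-N7 with the ring that was already there.

Now the one change. The cyclic partner `CC1=[N+]([O-])CCC1` stays as it is, and the alkene partner is `[CH2:9]=[C:8](C)OC` in the methoxy member and `[CH2:9]=[C:8](C)CO` in the hydroxymethyl member. Each alkene has a methylene end, C9, and a methyl group on C8. The group that varies sits on C8 as well, an atom that gains a bond. In the methoxy member an oxygen stands directly on C8; in the hydroxymethyl member a methylene stands between C8 and the oxygen.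

So we have two things to ask. What does this swap do to the barrier? And what does it do to each of the two forming bonds?

We need the ground rules for energies on the board. Unless the sentence names something else, read every energy as electronic energy at ωB97M-V/def2-TZVP on geometries from B3LYP-D3(BJ)/def2-SVP in the gas phase and every barrier as measured from the separated molecules. For the pair in front of us, going from the methoxy member to the hydroxymethyl member lowers the barrier in electronic energy above the separated molecules at ωB97M-V/def2-TZVP//B3LYP-D3(BJ)/def2-SVP in the gas phase by 4.0 kcal/mol, from 23.8 kcal/mol to 19.8 kcal/mol.

Let us look at the two transition states, each of them exo. Endo and exo go by the alkene's methyl group here, and not by the group that is varied. The group sits on C8, and the forming bond at that atom is C5-C8, so we take its length to start with. C5-C8 at the transition state of the methoxy member, 2.19 Å, is shorter than that bond at the transition state of the hydroxymethyl member, 2.23 Å.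

Then the forming bond at the other end of the alkene, O6-C9. The optimised structures have O6-C9 at 1.99 Å at the transition state of the methoxy member and O6-C9 at 1.96 Å at the transition state of the hydroxymethyl member.

Lengths alone leave open how far each bond has come. For that we use one convention: by bond order is meant the Wiberg bond order in the IAO basis, at B3LYP-D3(BJ)/def2-SVP. Which of the two new bonds has come further in each member? O6-C9 and C5-C8 are about equally far along at the transition state of the methoxy member, and O6-C9 and C5-C8 are about equally far along at the transition state of the hydroxymethyl member. As for the place on the path, the transition state is central in both members. Setting the members against each other, the two members are about the same in the mean share of their change in bond order that the two forming bonds have made and the synchronicity, all at the transition state.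

Where does the step end? The products are `CO[C@@]1(C)CON2CCC[C@]21C` and `C[C@]1(CO)CON2CCC[C@]21C`, and we compare them with their starting molecules. The reaction energy in electronic energy between the separate, relaxed molecules of the two sides at ωB97M-V/def2-TZVP//B3LYP-D3(BJ)/def2-SVP in the gas phase for the methoxy member, -20.3 kcal/mol, is higher than that for the hydroxymethyl member, -24.7 kcal/mol.

Last on the board goes the pair of barriers at the level of the geometries: the barrier in electronic energy above the separated molecules at B3LYP-D3(BJ)/def2-SVP in the gas phase for the methoxy member, 18.3 kcal/mol, is higher than that for the hydroxymethyl member, 15.0 kcal/mol.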